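The drawn step, `COC/[N:8]=[CH:3]/[CH:6]=[CH:2]\[O:5][C:4](C)=O>>COC[N:8](/[CH:3]=[CH:6]\[CH:2]=[O:5])[C:4](C)=O`, has an acetyl group on O5 and a methoxymethyl group on N8, and the carbonyl carbon C4 of the acetyl group bears a methyl group. As drawn, from left to right, this step is a 1,5-shift of an acyl group from oxygen to nitrogen. The reactant is an open chain that joins an imine to an enol acetate: N8 is double-bonded to C3, C3 is singly bonded to C6, C6 is double-bonded to C2, and C2 carries O5. Each of C3, C6 and C2 bears one hydrogen. The reactant's C6-C2 double bond is drawn with C3 and O5 cis. The product is an open chain as well, an enamide with an aldehyde end: N8 carries the methoxymethyl group, the acetyl group and C3, and O5 is the carbonyl oxygen on C2. Its C3-C6 double bond is drawn with N8 and C2 cis. The new bond N8-C4 forms and O5-C4 breaks. C3-C6 rises to a double bond, and C2-O5 rises to a double bond. N8-C3 drops to a single bond, and C6-C2 drops to a single bond. The barriers told here are electronic energies, all at B3LYP-D3(BJ)/def2-SVP; each barrier stands above the reactant at its lowest located minimum; nothing was optimised in a solvent model: the gas-phase geometries are kept, and the energy in such a model is computed on them as they are. This step's barrier stands at 11.8 kcal/mol in the gas phase and at 11.6 kcal/mol in a conductor-like polarizable continuum model of acetonitrile: a change of -0.2 kcal/mol. Across the 155 steps counted in this class, eight of ten shifts lie from -2.9 kcal/mol to -0.5 kcal/mol, around a median of -1.8 kcal/mol; this step is one of the counted; it lies above that span. As for a further step of this class, the barrier in the gas phase less 1.8 kcal/mol serves as the estimate of the one in the conductor-like model of acetonitrile; that estimate has a margin of 1.3 kcal/mol, the farthest that the span runs from its median; the margin takes up the spread of the shift: how near a continuum model comes to a real solvent is another matter; with 1.3 kcal/mol of margin on 1.8 kcal/mol, eight cases of ten share the sign of the shift, while its size runs from -2.9 kcal/mol to -0.5 kcal/mol. On the present step 11.8 kcal/mol less 1.8 kcal/mol comes out at 10.0 kcal/mol; in the conductor-like model of acetonitrile the calculation finds 11.6 kcal/mol; the two lie 1.6 kcal/mol apart, outside the margin; with nothing taken off the gap would be 0.2 kcal/mol: on this step the rule does worse than leaving the barrier as it is.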